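`[CH2:3]=[CH:9][CH:4]=[CH2:1].CC[C:6]#[C:7]C(C)=O`

Let us begin with what sits on the atoms that react. The four-carbon chain carries no substituent at all: C1 and C3 are bare methylene ends, and C4 and C9 each hold one hydrogen. The alkyne carbons are different from each other, with an ethyl group on C6 and an acetyl group on C7. We write the step on the board as `[CH2:3]=[CH:9][CH:4]=[CH2:1].CC[C:6]#[C:7]C(C)=O>>CC[C:6]1=[C:7](C(C)=O)[CH2:1][CH:4]=[CH:9][CH2:3]1`. Reading the drawing, C3-C6 and C1-C7 form. C6-C7 drops to a double bond, C9-C4 rises to a double bond, and C3-C9 and C4-C1 drop to single bonds. The product ring has six atoms. As drawn, from left to right, this step is a Diels-Alder reaction with an alkyne as the dienophile. Turning an acyl group about its bond to the alkyne carbon can give more than one saddle point, and this record holds one, so its barrier is not shown to be the lowest; in a check of twelve reactions of ester and ketone alkynes (b3lyp-d3bj with def2-svp, three starts each, one group turned) two or three were found, the next about as high as the lowest on ten.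

What would someone with only these structures say? From the drawing one would expect the ketone on C7 to lower the empty orbital of the dienophile and speed the addition. The ethyl group on C6 should offset part of that. The forecaster expected a further cost from bending the linear alkyne. It reasoned that the diene would have to pay to reach its cisoid form. The barrier would then be reduced by the ketone and raised by the ethyl group and the bending. The forecaster reasoned that two pi bonds would be traded for two sigma bonds and that the pi component of the triple bond would be weak. The reaction should be strongly exothermic.

Now we need a number, and a convention for it. Unless something else is named, barriers are counted from the separated molecules and given in electronic energy, in the gas phase, at ωB97M-V/def2-TZVP//B3LYP-D3(BJ)/def2-SVP. For this saddle point the calculation gives a 20.0 kcal/mol barrier above the separated molecules, in electronic energy at ωB97M-V/def2-TZVP//B3LYP-D3(BJ)/def2-SVP in the gas phase. The blind forecast of 22.0 kcal/mol for the barrier in electronic energy above the separated molecules at ωB97M-V/def2-TZVP//B3LYP-D3(BJ)/def2-SVP in the gas phase turned out 2.0 kcal/mol too high, which counts as a hit.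

We keep the same saddle point and go through the kinds of energy. The zero-point term comes in next, and we write down a 21.5 kcal/mol barrier above the separated molecules, in electronic energy with zero-point energy at ωB97M-V/def2-TZVP//B3LYP-D3(BJ)/def2-SVP in the gas phase. Beside it goes a 20.7 kcal/mol barrier above the separated molecules, in enthalpy at ωB97M-V/def2-TZVP//B3LYP-D3(BJ)/def2-SVP in the gas phase. The free energy of activation is the difference in Gibbs free energy between the saddle point and the separated molecules, at a stated temperature and standard state. On the board that entry is a 34.6 kcal/mol barrier above the separated molecules, in free energy (harmonic, 1 atm) at ωB97M-V/def2-TZVP//B3LYP-D3(BJ)/def2-SVP in the gas phase. The treatment of low modes gives us a 34.7 kcal/mol barrier above the separated molecules, in free energy (low modes after Grimme, 1 atm) at ωB97M-V/def2-TZVP//B3LYP-D3(BJ)/def2-SVP in the gas phase. The standard state adds two entries: a 32.7 kcal/mol barrier above the separated molecules, in free energy (harmonic, 1 M) at ωB97M-V/def2-TZVP//B3LYP-D3(BJ)/def2-SVP in the gas phase and a 32.8 kcal/mol barrier above the separated molecules, in free energy (low modes after Grimme, 1 M) at ωB97M-V/def2-TZVP//B3LYP-D3(BJ)/def2-SVP in the gas phase.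

Now we hold the geometries still and exchange the method. Keeping the structures of the saddle point and of the minima on both sides as B3LYP-D3(BJ)/def2-SVP gave them, the barrier in electronic energy above the separated molecules in the gas phase is 14.4 kcal/mol at B3LYP-D3(BJ)/def2-SVP, 23.1 kcal/mol at B3LYP/6-31G(d), 19.5 kcal/mol at M06-2X/def2-TZVP, 14.7 kcal/mol at PBE0-D3(BJ)/def2-TZVP and 20.0 kcal/mol at ωB97M-V/def2-TZVP. Let us take the shifts one at a time. With B3LYP-D3(BJ)/def2-SVP as the reference, B3LYP/6-31G(d)//B3LYP-D3(BJ)/def2-SVP gives a barrier, counted from the separated molecules, that is 8.7 kcal/mol higher, in electronic energy in the gas phase. Then, with B3LYP-D3(BJ)/def2-SVP as the reference, M06-2X/def2-TZVP//B3LYP-D3(BJ)/def2-SVP gives a barrier, counted from the separated molecules, that is 5.1 kcal/mol higher, in electronic energy in the gas phase. And with B3LYP-D3(BJ)/def2-SVP as the reference, PBE0-D3(BJ)/def2-TZVP//B3LYP-D3(BJ)/def2-SVP moves the barrier, counted from the separated molecules, by no more than 0.3 kcal/mol, in electronic energy in the gas phase: the two values count as about the same.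

The continuum media come at the end of this column, four of them. At B3LYP-D3(BJ)/def2-SVP, in electronic energy, a conductor-like polarizable continuum model of acetonitrile in place of the gas phase moves the barrier, counted from the separated molecules, by 0.5 kcal/mol: the two values count as about the same. At B3LYP-D3(BJ)/def2-SVP, in electronic energy, the SMD (solvation model based on density) continuum model of acetonitrile in place of the gas phase moves the barrier, counted from the separated molecules, by 0.7 kcal/mol: the two values count as about the same. At B3LYP-D3(BJ)/def2-SVP, in electronic energy, a conductor-like polarizable continuum model of toluene in place of the gas phase moves the barrier, counted from the separated molecules, by 0.3 kcal/mol: the two values count as about the same. At B3LYP-D3(BJ)/def2-SVP, in electronic energy, the SMD (solvation model based on density) continuum model of toluene in place of the gas phase moves the barrier, counted from the separated molecules, by 0.8 kcal/mol: the two values count as about the same.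

Where does the step lead? We write a reaction energy that comes to -56.6 kcal/mol between the minima at the two ends of the path, in electronic energy at B3LYP-D3(BJ)/def2-SVP in the gas phase. We add a reaction energy that comes to -56.9 kcal/mol between the minima at the two ends of the path, in electronic energy at ωB97M-V/def2-TZVP//B3LYP-D3(BJ)/def2-SVP in the gas phase. The step also has a reaction energy that comes to -61.2 kcal/mol between the separate, relaxed molecules of the two sides, in electronic energy at ωB97M-V/def2-TZVP//B3LYP-D3(BJ)/def2-SVP in the gas phase. The blind forecast of -52.0 kcal/mol for the reaction energy in electronic energy between the separate, relaxed molecules of the two sides at ωB97M-V/def2-TZVP//B3LYP-D3(BJ)/def2-SVP in the gas phase turned out 9.2 kcal/mol too high.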